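What could the forecaster see, and what could it not? It saw the structures, the bonds that change and what was asked, and it saw none of the calculated numbers. Everything here begins from the drawing: `c1(nnn(c1)[C@H]1C[C@@H]([C@@H](COc2ccc(cc2)C)O1)Oc1ccc(C)cc1)Cn1ccc2c1ncn[c:8]2[Cl:6].c1[n-:1]ccc1>>c1n[c:8](c2ccn(c2n1)Cc1cn([C@@H]2O[C@@H]([C@@H](Oc3ccc(cc3)C)C2)COc2ccc(cc2)C)nn1)-[n:1]1cccc1.[Cl-:6]`. In kind, the step is an attack of an anionic nucleophile on a halogen-bearing aromatic carbon.

What does the drawing itself settle? In the substrate, C8 stands in a six-membered ring with two nitrogens, and that ring is fused to a five-membered ring with one nitrogen. C8 carries Cl6. A methylene joins the nitrogen of the five-membered ring to a triazole, and that triazole is bonded to a further five-membered ring with one oxygen and two methylphenoxy arms. The pyrrolide is a five-membered ring with the negative formal charge on N1. C8-N1 forms and C8-Cl6 breaks. Heights and lengths are absent from all of this.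

What, then, might be inferred from the structures alone? The forecaster reasoned that both nitrogens of the six-membered ring could take up the negative charge brought in by N1. It thought the fused pyrrole ring should make C8 somewhat less electrophilic. The forecaster argued that the pyrrolide should stay reactive in the gas phase. With chloride as a good leaving group, the highest point should be the approach of N1, and chloride should depart soon after. The forecaster expected a long C8-N1 distance at the transition state, and it expected C8-Cl6 to be stretched only moderately. It concluded that the delocalised pyrrolide should keep the barrier from vanishing.

Those are expectations, and a sceptic asks for numbers. Before any energy, one thing has to be fixed: the measure is gas-phase electronic energy, from the complex of the two partners. A neural network potential named OrbMol v2 provided both energies and geometries.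

How high is the climb to the transition state? The calculation arrives at a barrier that comes to 12.3 kcal/mol. The blind forecast of 10.0 kcal/mol for the barrier was 2.3 kcal/mol too low. And what is the balance of the whole step? It stands at a reaction energy that comes to -28.0 kcal/mol from start to end of the path, with the products together as one complex. Just one starting arrangement and conformer of the partners was followed.

Which lengths serve as references for the two bonds? The optimised structures have C8-Cl6 of length 1.74 Å in the path's first minimum in the reactant and C8-N1 measuring 1.39 Å at the path's end in the product.

What do the two bonds look like at the transition state? Here GFN2-xTB yielded both the charges and the Wiberg bond orders. The saddle point shows C8-N1 with a bond order of 0.37 at the transition state and C8-N1 measuring 2.04 Å at the transition state. The forecast of 1.95 Å for C8-N1 lay 0.09 Å too short. The other bond has C8-Cl6 with a bond order of 0.91 and C8-Cl6 measuring 1.77 Å in the transition state. The guess of 1.88 Å for C8-Cl6 lay 0.11 Å too long. The potential was trained to match ωB97M-V/def2-TZVPD. To agree with DFT on steps of this kind, the energy of the saddle point was lowered by three tenths of a kcal/mol.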